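The bonds to be made and broken are named by the labelled atoms of `Br[C:2]#[N+:4][O-:8].C=CCN1C(=O)[CH:5]=[CH:1]C1=O>>C=CCN1C(=O)[C@H:5]2[C:2](Br)=[N:4][O:8][C@H:1]2C1=O`. As drawn, from left to right, this step is a 1,3-dipolar cycloaddition of a nitrile oxide to an alkene. The nitrile oxide, `Br[C:2]#[N+:4][O-:8]`, is a chain of four atoms: bromine on C2, a triple bond from C2 to N4, and a single bond from N4 to O8. N4 carries the formal positive charge and O8 the formal negative charge. The alkene, `C=CCN1C(=O)[CH:5]=[CH:1]C1=O`, is a cyclic imide: a five-membered ring of one nitrogen, two carbonyl carbons, C5 and C1, with a double bond between C5 and C1. Each of C5 and C1 bears one hydrogen and is bonded to a carbonyl carbon. The ring nitrogen carries an allyl group, whose terminal double bond lies outside the labelled atoms and stands unchanged on both sides of the reaction. Two bonds form: C2-C5 joins one end of the carbon, nitrogen and oxygen unit to C5, and O8-C1 joins its other end to C1. N4, the middle atom of that unit, takes no new bond. C2-N4 drops to a double bond, and C5-C1 drops to a single bond. No bond breaks as drawn. At the saddle point the reacting atoms C2, N4, O8, C1 and C5 form a ring of five atoms. The product, `C=CCN1C(=O)[C@H:5]2[C:2](Br)=[N:4][O:8][C@H:1]2C1=O`, holds a new five-membered ring fused to the imide ring along C5-C1. In it C2 bears bromine and is doubly bonded to N4, O8 is bonded to C1, C5 and C1 each keep one hydrogen and are drawn as stereocentres, and the formal charges on N4 and O8 are gone. The geometries come from B3LYP-D3(BJ)/def2-SVP; the barriers, electronic energies in the gas phase, count from the complex of the two partners. The two molecules first bind to a complex that lies 8.1 kcal/mol below them at B3LYP-D3(BJ)/def2-SVP; from the separated molecules the saddle point stands at 1.1 kcal/mol: the barriers here count from the complex, where the climb starts. Keep basis-set superposition in mind: with a double-zeta basis, partners that sit close use each other's basis functions, so the complex and the saddle point both come out a few kcal/mol too low relative to the separated molecules. This step's barrier reads 9.2 kcal/mol at B3LYP-D3(BJ)/def2-SVP and 9.8 kcal/mol at B3LYP-D3(BJ)/def2-TZVP, a move by +0.6 kcal/mol. The 1,474 steps of its class computed alike show +0.7 kcal/mol in the median for that change, eight of ten between +0.1 kcal/mol and +1.2 kcal/mol: this step lies inside that span. For a next step of this class computed alike: add the class's median to the barrier at B3LYP-D3(BJ)/def2-SVP and allow for 0.6 kcal/mol: in eight of ten or more of these steps the sum lay that near the barrier at B3LYP-D3(BJ)/def2-TZVP. On this step itself 9.2 kcal/mol with the median added gives 9.9 kcal/mol, 0.1 kcal/mol from the 9.8 kcal/mol at B3LYP-D3(BJ)/def2-TZVP: within that allowance; without the median added the miss is 0.6 kcal/mol; this step is itself among the 1,474 steps counted.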